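The cyclopropyl member: `Fc1ccccc1[C:7]#[N+:6][S-:1].C1CC1[C:2]#[CH:5]>>Fc1ccccc1-[c:7]1[n:6][s:1][c:2](C2CC2)[cH:5]1`

The methoxymethyl member: `Fc1ccccc1[C:7]#[N+:6][S-:1].COC[C:2]#[CH:5]>>COC[c:2]1[s:1][n:6][c:7](-c2ccccc2F)[cH:5]1`

One class holds both reactions shown: taken from left to right as drawn, either one is a 1,3-dipolar cycloaddition of a nitrile sulfide to an alkyne.

One group is the whole change between the two structures: C2 carries a cyclopropyl group in the cyclopropyl member and a methoxymethyl group in the methoxymethyl member. Each left-hand side holds two molecules. One is the same nitrile sulfide in both reactions, with a fluorophenyl group on C7, C7 bonded to N6 and N6 bonded to S1; N6 carries a formal plus charge and S1 a formal minus charge. The other is a terminal alkyne, with its hydrogen on C5 and the changed group on C2. Each right-hand side is one molecule, and that molecule holds a new five-membered ring. The ring atoms are S1, N6, C7, C5 and C2, and the formal charges are gone. Two bonds form, the same in both members: C7-C5 and S1-C2. On the left-hand side C7-N6 and C5-C2 are drawn as triple bonds; on the right-hand side each is a ring bond. The changed group stands directly on C2, an atom whose bonds change, on both sides: at the end of the alkyne on the left, and on the ring carbon bonded to S1 and C5 on the right. The cyclopropyl group is a three-membered carbon ring, joined through one of its carbons. The methoxymethyl group is joined through its methylene carbon, and its oxygen sits on that carbon.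

Only the level changes; the reaction energies stay electronic and in the gas phase; either member's reaction energy is a difference between the separate, relaxed molecules of the two sides: right-hand side less left-hand side; two reaction energies within 1.0 kcal/mol of each other are too close to call; otherwise the more negative one is named as the lower; the same structures, those optimised at B3LYP-D3(BJ)/def2-SVP, are used at both levels.

At M06-2X/def2-TZVP the reaction energy of the cyclopropyl member is -80.9 kcal/mol and that of the methoxymethyl member -82.3 kcal/mol; the methoxymethyl member's reaction energy is the lower of the two, by 1.4 kcal/mol.

The reaction energies at ωB97M-V/def2-TZVP are -87.6 kcal/mol (the cyclopropyl member) and -88.9 kcal/mol (the methoxymethyl member); the two differ by 1.3 kcal/mol, with the methoxymethyl member the lower.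

The difference, the methoxymethyl member's reaction energy less the cyclopropyl member's, is itself a reaction energy: that of a formal exchange, the methoxymethyl member's reaction run forwards and the cyclopropyl member's run backwards.

On going from M06-2X/def2-TZVP to ωB97M-V/def2-TZVP the reaction energy of the cyclopropyl member shifts by -6.7 kcal/mol, the one of the methoxymethyl member by -6.6 kcal/mol; the difference was -1.4 kcal/mol and becomes -1.3 kcal/mol: a change of 0.1 kcal/mol.

In this class, where 434 pairs of 325 reactions are counted, a pair's difference changes by a median of 0.2 kcal/mol, against 7.1 kcal/mol for a reaction energy alone, both as sizes; in eight pairs out of ten the change is 0.6 kcal/mol or less; of 235 pairs with a lower member at M06-2X/def2-TZVP, that member is still the lower at ωB97M-V/def2-TZVP in 222, the other one in none, and the call is too close in 13; this pair was itself counted for the class.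

For a pair of the class that was not counted, the difference at M06-2X/def2-TZVP serves as the estimate at ωB97M-V/def2-TZVP, to within 0.6 kcal/mol eight times out of ten; of the 235 ranked pairs the ranking survives in 222; for a single reaction energy the median shift is 7.1 kcal/mol: at least twice a difference's 0.2 kcal/mol; whether either level is right in itself, these counts do not say.

Carried over unchanged, this pair's difference would be off by 0.1 kcal/mol, within the 0.6 kcal/mol allowed; the ranking is the same both times: the methoxymethyl member lies lower at M06-2X/def2-TZVP and at ωB97M-V/def2-TZVP.

How often such an estimate holds was counted on some computed cases of the class; for further cases it may hold less often.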